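One bond has to be made and three have to be broken in `O=[c:7]1[o:8][n:6][c:4](-[c:2]2ccccc2OC(F)(F)F)[o:3]1>>O=[C:7]=[O:8].FC(F)(F)Oc1cccc[c:2]1[N:6]=[C:4]=[O:3]`: C2-N6 forms, while C2-C4, N6-O8 and C7-O3 break. As drawn, from left to right, this step is a loss of carbon dioxide from a dioxazolone to an isocyanate (the Lossen type).

Take the left side atom by atom. C7, O8, N6, C4 and O3 make up a five-membered ring, C7 carries one further oxygen outside that ring, and C4 carries the aryl ring through C2. The carbon next to C2 bears a trifluoromethoxy group, and that group stands unchanged on both sides. Now the right side. C7 leaves with O8 and the outer oxygen as carbon dioxide, and O8-C7 rises to a double bond. C4 keeps N6 and O3, and C4-O3 rises to a double bond. C2 now hangs on N6 in the isocyanate, `O=C=Nc1ccccc1OC(F)(F)F`. So the aryl group ends up on nitrogen and the ring is gone.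

A barrier in a paper is always a barrier at some level, and anyone who wants to use one has to ask which level stands behind it. Here the saddle point and the minima on both sides were optimised at B3LYP-D3(BJ)/def2-SVP in the gas phase, and every other level is a single point on those structures. How much energy does the saddle point cost? How much comes back once carbon dioxide and the isocyanate stand apart? And how far do those two numbers differ from one level to the next?

Energies are given in electronic energy at B3LYP-D3(BJ)/def2-SVP in the gas phase, unless something else is named, and a barrier is counted from the reactant at its lowest located minimum. For the saddle point, the calculation arrives at a barrier of 40.1 kcal/mol in electronic energy above the reactant at its lowest located minimum at B3LYP-D3(BJ)/def2-SVP in the gas phase. The step as a whole carries a reaction energy of -45.5 kcal/mol in electronic energy between the separate, relaxed molecules of the two sides at B3LYP-D3(BJ)/def2-SVP in the gas phase.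

Take first B3LYP/def2-SVP, which keeps the basis set of the geometry's own level. The saddle point now stands at a barrier of 39.9 kcal/mol in electronic energy above the reactant at its lowest located minimum at B3LYP/def2-SVP//B3LYP-D3(BJ)/def2-SVP in the gas phase. For the step as a whole the same structures give a reaction energy of -48.7 kcal/mol in electronic energy between the separate, relaxed molecules of the two sides at B3LYP/def2-SVP//B3LYP-D3(BJ)/def2-SVP in the gas phase. Going from B3LYP-D3(BJ)/def2-SVP to B3LYP/def2-SVP//B3LYP-D3(BJ)/def2-SVP, in electronic energy in the gas phase, moves the barrier, counted from the reactant at its lowest located minimum, by 0.1 kcal/mol, which counts as about the same.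

Next comes a different basis set on the same functional, B3LYP-D3(BJ)/def2-TZVP. Here the saddle point comes out with a barrier of 35.3 kcal/mol in electronic energy above the reactant at its lowest located minimum at B3LYP-D3(BJ)/def2-TZVP//B3LYP-D3(BJ)/def2-SVP in the gas phase. The two ends of the step stand at a reaction energy of -49.3 kcal/mol in electronic energy between the separate, relaxed molecules of the two sides at B3LYP-D3(BJ)/def2-TZVP//B3LYP-D3(BJ)/def2-SVP in the gas phase. Going from B3LYP-D3(BJ)/def2-SVP to B3LYP-D3(BJ)/def2-TZVP//B3LYP-D3(BJ)/def2-SVP, in electronic energy in the gas phase, lowers the barrier, counted from the reactant at its lowest located minimum, by 4.7 kcal/mol.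

Then one functional gives way to another on that basis set, and the level is PBE0-D3(BJ)/def2-TZVP. The saddle point is assigned a barrier of 44.1 kcal/mol in electronic energy above the reactant at its lowest located minimum at PBE0-D3(BJ)/def2-TZVP//B3LYP-D3(BJ)/def2-SVP in the gas phase. For the two ends the calculation has a reaction energy of -41.2 kcal/mol in electronic energy between the separate, relaxed molecules of the two sides at PBE0-D3(BJ)/def2-TZVP//B3LYP-D3(BJ)/def2-SVP in the gas phase. Going from B3LYP-D3(BJ)/def2-SVP to PBE0-D3(BJ)/def2-TZVP//B3LYP-D3(BJ)/def2-SVP, in electronic energy in the gas phase, raises the barrier, counted from the reactant at its lowest located minimum, by 4.1 kcal/mol.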